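`N#Cc1ccc([C:7](=[O:8])[N-:6][N+:2]#[C:9]c2ccccc2)cc1`

I need one new bond, C9-O8, and I read it off this drawing: `N#Cc1ccc([C:7](=[O:8])[N-:6][N+:2]#[C:9]c2ccccc2)cc1>>N#Cc1ccc(-[c:7]2[o:8][c:9](-c3ccccc3)[n:2][n:6]2)cc1`. Nothing in the drawing breaks outright. The step drawn here, read from left to right, is a ring closure of an N-acyl nitrile imine to a 1,3,4-oxadiazole.

I take the left side atom by atom. C7 carries the benzene ring with the cyano group. C7 is double-bonded to O8 and single-bonded to N6. N6 bears the negative charge. N2 bears the positive charge and is joined to N6. C9 is triple-bonded to N2 and carries the phenyl ring. That gives me a chain: O8, C7, N6, N2, C9. The two ends of the chain are O8 and C9, so the ring closes there.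

Now the right side. Both charges are gone. The ring drawn there has five members: one oxygen, two nitrogens, two carbons. The two nitrogens stay joined and sit side by side in that ring. O8 is bonded to both C7 and C9, and each of these two carbons still carries its own benzene ring.

Next I do the bookkeeping. N6-C7 rises to a double bond. C7-O8 drops to a single bond. C9-N2 is drawn triple on the left and double in the ring on the right. I pick C9-O8 as the bond to watch along the path.

I fix my terms: energies are given in electronic energy at B3LYP-D3(BJ)/def2-SVP in the gas phase, unless something else is named, and a barrier is counted from the minimum at the reactant end of the path. For the bonds, bond orders are Wiberg bond orders in the IAO basis.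

I walk along the path from the reactant end. Where does the transition state lie? The transition state comes at 30% of the stretch of the path in which the bonds change. I look at C9 and O8 at that spot. 30% into the stretch of the path in which the bonds change, the electronic energy at B3LYP-D3(BJ)/def2-SVP in the gas phase stands at 6.8 kcal/mol above the minimum at the reactant end of the path; C9-O8 is 2.30 Å long (bond order 0.22).

How high is the barrier? The calculation finds a barrier in electronic energy above the minimum at the reactant end of the path at B3LYP-D3(BJ)/def2-SVP in the gas phase that comes to 6.8 kcal/mol. Beside it stands a barrier in electronic energy above the minimum at the reactant end of the path at ωB97M-V/def2-TZVP//B3LYP-D3(BJ)/def2-SVP in the gas phase that comes to 5.4 kcal/mol.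

How far have the bond changes come at that saddle point? Judged by how far the bond changes have come, the transition state is early. The path runs in one stage.

At what point does C9-O8 reach the midpoint of its change? C9-O8 reaches half of its change at 63% of the stretch of the path in which the bonds change.

I stay with C9 and O8 and go on along the stretch. 98% into the stretch of the path in which the bonds change, the electronic energy at B3LYP-D3(BJ)/def2-SVP in the gas phase stands at 20.2 kcal/mol below the minimum at the reactant end of the path; C9-O8 is 1.45 Å long (bond order 1.01). At 98% of that stretch the path is not yet at its end: the energy there lies 10.9 kcal/mol above the minimum at the product end of the path. The calculation arrives at a -31.1 kcal/mol reaction energy in electronic energy between the minima at the two ends of the path at B3LYP-D3(BJ)/def2-SVP in the gas phase. With the geometries unchanged, a better level, ωB97M-V/def2-TZVP, gives this step a reaction energy of -39.3 kcal/mol.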